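How far along its path does the saddle point of this step between an alpha-oxoketene and an aldehyde lie, and where does that place the step among others of its class?

The groups on and next to the reacting atoms can be read off the reaction as drawn: `Cl[C:5]([CH:6]=[C:10]=[O:7])=[O:1].FC[CH:3]=[O:4]>>FC[C@@H:3]1[O:1][C:5](Cl)=[CH:6][C:10](=[O:7])[O:4]1`. The step drawn here, read from left to right, is a [4+2] cycloaddition of an alpha-oxoketene with a carbonyl compound to a 1,3-dioxin-4-one.

In the alpha-oxoketene `[O:7]=[C:10]=[CH:6][C:5](=[O:1])Cl`, C5 is the carbon of an acid chloride group: it carries the chlorine atom directly, is double-bonded to O1 and is singly bonded to C6. C6 carries one hydrogen atom and stands between C5 and C10. C10 is the ketene carbon, double-bonded to both C6 and O7, and it bears no other group. In the aldehyde `[O:4]=[CH:3]CF`, C3 carries one hydrogen atom and a fluoromethyl group and is double-bonded to O4. The fluorine atom therefore stands on the carbon next to C3, and O4 carries no group.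

The alpha-oxoketene brings the chain O1, C5, C6 and C10 to the reaction, and the aldehyde brings C3 and O4. Two bonds form. The new bond O1-C3 joins the oxygen of the acid chloride group to the aldehyde carbon, and the new bond C10-O4 joins the aldehyde oxygen to the ketene carbon. No bond breaks outright; the remaining changes run through the chain and the aldehyde group. C3-O4 drops to a single bond. O1-C5 drops to a single bond, C6-C10 drops to a single bond, and C5-C6 rises to a double bond.

The product `[O:7]=[C:10]1[CH:6]=[C:5](Cl)[O:1][C@@H:3](CF)[O:4]1` holds a six-membered ring of C3, O1, C5, C6, C10 and O4. In it, C5 still carries the chlorine atom and C6 still carries its hydrogen atom. C10 carries O7 as a carbonyl oxygen outside the ring. C3, bonded to both ring oxygens O1 and O4, carries its hydrogen atom and the fluoromethyl group, and it is the stereocentre of the product.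

Energies are electronic, at B3LYP-D3(BJ)/def2-SVP in the gas phase, counted from the complex of the two partners; how far a bond has come means the share made of its change in Wiberg bond order between the path's two ends. The step has a barrier of 6.4 kcal/mol and a reaction energy of -16.4 kcal/mol. The saddle point has O1-C3 at 2.12 Å (bond order 0.19) and C10-O4 at 1.88 Å (bond order 0.35). 28%: so far, on the mean, the two forming bonds have come at the saddle point; over 136 steps of the class, computed alike, the median is 24%, and the middle eight tenths run from 19% to 32%: this step lies inside that span. Of these steps the half with a reaction energy of -22.6 kcal/mol or under has its saddle points at a median of 22%, the other half at 27%: in this class the bonds have come less far at the saddle points of the more downhill steps; this step is of the less downhill half. Three classes computed alike, in the order of their median reaction energies, each with that median and with the median of how far the bonds have come at its saddle points: a 1,3-dipolar cycloaddition of a nitrile sulfide to a nitrile, 55 steps: -51.7 kcal/mol, 20%; this step's class, 136 steps: -22.6 kcal/mol, 24%; a loss of carbon dioxide from a 1,3,4-oxadiazol-2(3H)-one to a nitrile imine, 89 steps: +38.3 kcal/mol, 70%. Eight of ten or more of the steps of this step's class keep within 8 points of its median; allow for as much on a next step of the class; less far the more downhill that next step is.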